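`COC(=O)[C@H:4](C(C)C)[C:1](=O)[N:2]=[N+:9]=[N-:5]`

What happens to the barrier of this azide rearrangement when the methoxycarbonyl group on C4 is replaced by a cyclobutyl ring?

Start with the drawings, `COC(=O)[C@@H:4]([C:1](=O)[N:2]=[N+:9]=[N-:5])C(C)C` for the first member and `CC(C)[C@H:4]([C:1](=O)[N:2]=[N+:9]=[N-:5])C1CCC1` for the second. In both, C4 carries a hydrogen and an isopropyl group, and it is bonded to the carbonyl carbon C1. C1 in turn holds the azide chain N2, N9 and N5. The one remaining group on C4 is what differs: a methoxycarbonyl group in one member and a cyclobutyl ring in the other. Now read off what must happen in the step. C4-N2 forms, while C4-C1 and N2-N9 break. C1-N2 rises to a double bond, N9-N5 rises to a triple bond, and N9 leaves with N5 as dinitrogen. The varied group therefore stands directly on an atom that both gains and loses a bond.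

From the structures alone, the forecaster reasoned that C4 would migrate with its electron pair toward a nitrogen becoming electron-poor. The forecaster pictured a bridged transition state with some partial positive charge on C4. It expected the cyclobutyl ring to act like another branched alkyl group that would support this charge. It reasoned that the ester group would pull electron density away from C4 and push the bridged transition state up in energy. The forecaster expected the cyclobutyl member to have the lower barrier. It judged that the gap would be clear but moderate, since the charge build-up would be only partial.

The level is ωB97M-V/def2-TZVP//B3LYP-D3(BJ)/def2-SVP in the gas phase and the energies are given in electronic energy, unless something else is named; a barrier is counted from the reactant at its lowest located minimum. The blind forecast that the cyclobutyl member would have the lower barrier holds: the barrier in electronic energy above the reactant at its lowest located minimum at ωB97M-V/def2-TZVP//B3LYP-D3(BJ)/def2-SVP in the gas phase for the methoxycarbonyl member, 26.8 kcal/mol, is higher than that for the cyclobutyl member, 25.6 kcal/mol. As for the size of the gap, the blind forecast of 2.5 kcal/mol for the gap by which the cyclobutyl member would lie below the other, both barriers taken in electronic energy above the reactant at its lowest located minimum at ωB97M-V/def2-TZVP//B3LYP-D3(BJ)/def2-SVP in the gas phase, came out 1.3 kcal/mol too large, which counts as a hit. The barrier in electronic energy above the reactant at its lowest located minimum at ωB97M-V/def2-TZVP//B3LYP-D3(BJ)/def2-SVP in the gas phase of the methoxycarbonyl member lies 1.2 kcal/mol above that of the cyclobutyl member.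

Now look at each transition state. Bond orders are Wiberg bond orders in the IAO basis, at B3LYP-D3(BJ)/def2-SVP. The varied group stands on C4, and the bonds to ask about are C4-N2 and C4-C1, then N2-N9. The two members are about the same in the mean share of their change in bond order that the three forming and breaking bonds have made, the share of its change in bond order that C4-N2 has made, the share of its change in bond order that C4-C1 has made, the share of its change in bond order that N2-N9 has made and the synchronicity, all at the transition state. As for the position on the path, the transition state is early in both members.

And how does N2-N9 compare with the two bonds at C4? At the transition state of the methoxycarbonyl member, N2-N9 is further along than C4-N2, and at the transition state of the methoxycarbonyl member, N2-N9 is further along than C4-C1. At the transition state of the cyclobutyl member, N2-N9 is further along than C4-N2, and N2-N9 is further along than C4-C1 at the transition state of the cyclobutyl member.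

Where does the step end? Beside dinitrogen, the products are `COC(=O)[C@@H](N=C=O)C(C)C` and `CC(C)[C@H](N=C=O)C1CCC1`. The methoxycarbonyl member comes to a reaction energy for the methoxycarbonyl member of -55.9 kcal/mol in electronic energy between the separate, relaxed molecules of the two sides at ωB97M-V/def2-TZVP//B3LYP-D3(BJ)/def2-SVP in the gas phase. The cyclobutyl member comes to a reaction energy for the cyclobutyl member of -54.9 kcal/mol in electronic energy between the separate, relaxed molecules of the two sides at ωB97M-V/def2-TZVP//B3LYP-D3(BJ)/def2-SVP in the gas phase.

For the barriers of the geometry's own functional, the barrier in electronic energy above the reactant at its lowest located minimum at B3LYP-D3(BJ)/def2-SVP in the gas phase for the cyclobutyl member, 33.7 kcal/mol, is lower than that for the methoxycarbonyl member, 34.8 kcal/mol.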